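`CS[C:1]1=[C:9](C)[C@H:8]2[O:2][C:3](=O)[C@:11]1(Cl)[CH:4]=[CH:7]2>>O=[C:3]=[O:2].CS[c:1]1[c:11](Cl)[cH:4][cH:7][cH:8][c:9]1C`

`C[C:9]1=[C:1](c2ccccc2)[C@:11]2(Cl)[C:3](=O)[O:2][C@H:8]1[CH:7]=[CH:4]2>>O=[C:3]=[O:2].C[c:9]1[cH:8][cH:7][cH:4][c:11](Cl)[c:1]1-c1ccccc1`

Read from left to right, both reactions drawn here are of one class: each is a retro-Diels-Alder loss of carbon dioxide from the bicyclic adduct of a 2-pyrone and an alkyne.

The methylthio member and the phenyl member have one bicyclic core in common, in which three two-atom bridges join two bridgehead carbons. The bridgeheads are C8, which carries a hydrogen, and C11, which carries chlorine. One bridge is the lactone unit, with O2 bonded to C8, C3 bonded to C11, and a carbonyl oxygen on C3. The second bridge is the double bond C4-C7, with C4 bonded to C11 and C7 bonded to C8. The third is the double bond C1-C9, with C1 bonded to C11 and C9 bonded to C8; C9 bears a methyl group in each member.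

Two bonds break, C11-C3 and C8-O2, and no bond forms between atoms that were apart. C3 and O2 end up in carbon dioxide, where O2-C3 rises to a double bond. The carbons C1, C9, C8, C7, C4 and C11 remain as a benzene ring: C11-C4, C11-C1, C7-C8 and C8-C9 gain double-bond character, and the double bonds C4-C7 and C1-C9 become ring bonds of that benzene ring.

The one group that differs stands on C1: a methylthio group, bonded through sulfur, in the methylthio member, and a phenyl group in the phenyl member. C1 is an end of neither breaking bond; it is the direct neighbour of C11, which is an end of C11-C3. Each member gives carbon dioxide and a benzene ring bearing chlorine on C11, methyl on C9 and the varied group on C1, between them.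

At 1.0 kcal/mol or less a gap counts as too close to call; the zero of both barriers is the reactant at its lowest located minimum; one set of geometries, from the gas phase, serves both media; the kind of energy and the level stay the same throughout: electronic energy, at B3LYP-D3(BJ)/def2-SVP.

In the gas phase, the methylthio member has a barrier of 15.3 kcal/mol and the phenyl member one of 14.1 kcal/mol; between the two lies a gap of 1.2 kcal/mol, the phenyl member being the lower.

The methylthio member's barrier stands at 15.1 kcal/mol and the phenyl member's at 13.9 kcal/mol in a conductor-like polarizable continuum model of toluene: the phenyl member has the lower barrier, by 1.2 kcal/mol.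

Going from the gas phase to the conductor-like model of toluene, the barrier of the methylthio member moves by -0.2 kcal/mol, that of the phenyl member by -0.2 kcal/mol: taken as the phenyl member's barrier less the methylthio member's, the gap is -1.2 kcal/mol before the change and after, the same to the tenth.

Over 329 counted pairs, made of 247 reactions of this class, a single barrier moves by a median of 0.5 kcal/mol, the gap of a pair by a median of 0.2 kcal/mol, signs left aside; eight of ten gaps stay within 0.4 kcal/mol; of the 129 pairs whose gap is called in the gas phase, the order in the conductor-like model of toluene is the same in 115, the reverse in none and too close to call in 14; this pair is among those counted.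

Where a further pair of the class comes in, the estimate of the gap in the conductor-like model of toluene is the gap in the gas phase, to within 0.4 kcal/mol in eight cases of ten; a barrier by itself moves by 0.5 kcal/mol in the median, at least twice as far as a gap (0.2 kcal/mol); the 0.4 kcal/mol comes from the spread of the gaps' moves and says nothing of the error of the continuum model.

For this pair the gap's move is 0.0 kcal/mol: within the 0.4 kcal/mol that covers eight cases of ten; and the order stands: the lower barrier is the phenyl member's in the gas phase and in the conductor-like model of toluene.

How often such an estimate holds was counted on some computed cases of the class; for further cases it may hold less often.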